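`[RhH:1]<-1(<-[CH:2](=[CH2:3]1)[C@@H]1[C@H]([C@H]([C@@H](O1)n1c2nc(nc(c2nc1)NOC)Cl)O)O)(<-[P](c1ccccc1)(C)C)(<-[C-]#[O+])<-[C-]#[O+]`

The organic partner is a terminal alkene, C2-C3, held side-on on Rh1 and joined at C2 to a five-membered sugar ring with one ring oxygen and two hydroxyl groups; that ring also bears a purine with a chlorine atom and a methoxyamino group. The step is drawn here: `[RhH:1]<-1(<-[CH:2](=[CH2:3]1)[C@@H]1[C@H]([C@H]([C@@H](O1)n1c2nc(nc(c2nc1)NOC)Cl)O)O)(<-[P](c1ccccc1)(C)C)(<-[C-]#[O+])<-[C-]#[O+]>>[Rh:1]([C@H:2]([C@@H]1[C@@H](O)[C@H]([C@@H](O1)n1cnc2c(nc(nc12)Cl)NOC)O)[CH3:3])(<-[P](c1ccccc1)(C)C)(<-[C-]#[O+])<-[C-]#[O+]`. Arrows in the drawing mark atoms through which ligands lend electrons to the metal, and neighbouring carbons with arrows are held side-on as one unit. In the starting complex Rh1 bears dimethylphenylphosphine and two carbon monoxide ligands, and H1 sits on the metal as well. Which alkene carbon takes the hydrogen? In kind, the step is an insertion of an alkene into a rhodium-hydrogen bond that gives the branched alkyl. In the drawing C3-H1 forms while Rh1-H1 and Rh1-C3 break. After the step Rh1 sits on C2 through a single bond, and C3 ends as a methyl group holding the former H1, while the sugar ring and the purine keep all their bonds. Coordinates and energies were computed with the neural network potential OrbMol v2. How does the alkene lie at the outset? The alkene starts turned across the bond from Rh1 to H1 and must line up on the way. Which arrangements of the ligands enter the account? Forms with the ligands rearranged were not computed. Is the hydrogen still on the metal at the saddle point? Rh1-H1 runs from 1.56 Å before the step to 1.62 Å at the saddle point, and at the transition state C3-H1 is 1.60 Å, after the step 1.09 Å. How do the two alkene carbons sit on the metal there? Rh1-C3 is 2.23 Å at the transition state, and Rh1-C2 is 2.12 Å at the transition state. What has become of the bond between them? C2-C3 measures 1.44 Å at the transition state, against 1.40 Å before the step and 1.53 Å after the step. What angles frame the moving hydrogen? The angle C2-Rh1-H1 is 76° in the transition state, and at the saddle point the angle Rh1-H1-C3 comes to 88°. How high is the pass, and where does the step end? OrbMol v2 aims to copy ωB97M-V/def2-TZVPD; a small network taught at this level on like steps corrected its electronic energies. Zero-point energy is missing from the electronic energies, and a hydrogen moves in this step. Counting starts at the first minimum, with gas-phase electronic energy. The forward direction faces a 16.4 kcal/mol barrier. A single initial conformer lies behind the barrier. The step ends 7.9 kcal/mol below its start. The alkyl complex faces a return barrier of 24.3 kcal/mol.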